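Notes to self on one step: `[cH:8]1ccc([c:3]([cH:5]1)OC(C)C)N1CCN(CC1)[C@H]1CC[C@@H](CC1)N1C(=O)c2cccc(c2C1=O)F.[CH3:6]>>C1[C@H](N2C(=O)c3cccc(F)c3C2=O)CC[C@H](C1)N1CCN(C2[C:3](OC(C)C)[C@@H:5]([CH:8]=CC=2)[CH3:6])CC1`.

On seeing these structures the forecaster thought that the step would cost the ring its intact state and would gain a new carbon-carbon sigma bond.

The step is an attack of a small carbon radical on a carbon of a six-membered aromatic ring.

Reading the drawing: C6 is the methyl carbon, and C5 is a ring carbon that bears a hydrogen. One ring neighbour of C5 is C3, which carries the isopropoxy oxygen, and the other is C8. The one bond that forms is C5-C6. In the drawn product C5 holds the methyl group and its hydrogen, and C3-C5 and C5-C8 are both single bonds.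

The forecaster judged the methyl radical to be nearly neutral in polarity. It expected no strong polar acceleration from the ring. Attack at C5 should place spin on C3, on C8 and on the ring carbon opposite C5. The forecaster reasoned that the isopropoxy oxygen on C3 could stabilise the developing radical through its lone pair. The forecaster judged that the piperazine nitrogen would contribute only a small effect. It thought the neighbouring isopropoxy group would matter little because a methyl radical is small. It reasoned that a purely electronic barrier would carry no zero-point or entropy penalty. Dispersion contact with the large substrate should help slightly. The barrier should therefore sit slightly under that of an unactivated arene. The forecaster expected an early transition state with the forming bond kept long.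

Now the calculation. A note on the energies: the measure is gas-phase electronic energy, from the separated molecules. A neural network potential named OrbMol v2 gave energies and coordinates.

For this step the calculation shows a barrier that comes to 9.3 kcal/mol. The blind guess of 7.0 kcal/mol for the barrier lies 2.3 kcal/mol under the calculated value. The path started from one starting conformer.

The energy balance of the step comes out as a reaction energy of -14.7 kcal/mol between the isolated, relaxed molecules of both sides.

Now the geometry, beginning with the ring around C5. Here the optimised structures have C3-C5 at 1.38 Å at the path's reactant end and C5-C8 measuring 1.39 Å at the path's reactant end. Then come C3-C5 measuring 1.41 Å in the transition structure and C5-C8 measuring 1.42 Å in the transition state. Then come C3-C5 measuring 1.50 Å at the product end and C5-C8 measuring 1.50 Å at the product end.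

The new bond is the remaining question, and for it the computed values are C5-C6 measuring 1.55 Å in the path's last minimum and C5-C6 measuring 2.16 Å at the transition state. The forecast of 2.31 Å for C5-C6 is 0.15 Å longer than the calculated value. The potential imitates ωB97M-V/def2-TZVPD. To agree with DFT on like steps, the energy of the separated reactants was raised by four tenths of a kcal/mol.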